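`CCC(C)(C)[S@H+:2][SiH2-:8]`

Si8-H2 has to be made and S2-H2 has to be broken in `CCC(C)(C)[S@H+:2][SiH2-:8]>>CCC(C)(C)[S:2][SiH3:8]`. The step drawn here, read from left to right, is a shift of a hydrogen from sulfur to silicon in the Lewis adduct of a silylene with a single thiol molecule, the second half of the insertion into the S-H bond, computed in the gas phase. In the reactant, S2 carries a formal positive charge and has three partners: H2, Si8 and a carbon that bears two methyl groups and an ethyl group. That carbon has no hydrogen of its own. Si8 carries a formal negative charge and has three partners: S2 and two hydrogens. The reactant is drawn with a defined configuration at S2. The product is a neutral sulfide, with both formal charges gone. Its S2 has two partners, that same carbon and Si8, and no configuration is drawn there. Its Si8 has four partners: S2 and three hydrogens, the former H2 among them. The barriers told here are electronic energies, all at B3LYP-D3(BJ)/def2-SVP; no structure was relaxed in a solvent model: each such model acts on the gas-phase geometries as they are; barriers are heights above the reactant at its lowest located minimum. This step's barrier is 18.4 kcal/mol in the gas phase and 20.6 kcal/mol in a conductor-like polarizable continuum model of toluene; that makes a shift of +2.2 kcal/mol. In the class as counted, 141 steps, the same change of medium shifts the barrier by +2.0 kcal/mol in the median, and by +1.5 kcal/mol to +2.4 kcal/mol in eight of ten; this step belongs to those counted and lies within that span. Where a further step of this class comes in, add 2.0 kcal/mol to its barrier in the gas phase to estimate the one in the conductor-like model of toluene, plus or minus 0.5 kcal/mol, the farthest that the span runs from its median; that margin is on the change of medium alone. With this step's own numbers the rule reads 18.4 kcal/mol plus 2.0 kcal/mol, or 20.4 kcal/mol; the calculation in the conductor-like model of toluene gives 20.6 kcal/mol; the gap, 0.2 kcal/mol, lies inside the margin; with nothing added the gap would be 2.2 kcal/mol.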